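We start with what the forecaster could see: the drawn structures, the bonds that change, the level and the medium. It could see no number from the calculation, and neither will we until its reasoning is on the board.

Let us write the reaction out: `Fc1c(F)c(F)c([N:6]=[N+:8]=[N-:2])c(F)c1F.C[C:4](C)=[CH:5][N+](=O)[O-]>>C[C:4]1(C)[N:2]=[N:8][N:6](c2c(F)c(F)c(F)c(F)c2F)[C@H:5]1[N+](=O)[O-]`. As drawn, from left to right, this step is a 1,3-dipolar cycloaddition of an azide to an alkene. Partner A is `[N-:2]=[N+:8]=[N:6]c1c(F)c(F)c(F)c(F)c1F`, which bears N2, N6 and N8, and partner B is `C[C:4](C)=[CH:5][N+](=O)[O-]`, which bears C4 and C5.

Reading the drawing, we see that C5 carries the nitro group and C4 carries the two methyl groups. N6 carries the pentafluorophenyl ring, N2 is the terminal nitrogen, and N8 stands between them. Two bonds form, N6-C5 and N2-C4. C5-C4 drops to a single bond, and N6-N8 drops to a single bond as well. The drawn product has a ring of five atoms: C4, C5, N6, N8 and N2.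

Now the forecaster's line of thought. The forecaster reasoned that the pentafluorophenyl ring would pull electron density out of the azide and that the nitro group would pull it out of the alkene. It reasoned that both partners would then be poor in electrons, so it expected only a moderate orbital match. The forecaster judged the height of the barrier above the complex of the two partners from that match.

For the lengths, the forecaster argued that the nitro group would make C4 the electrophilic end of the alkene. The forecaster mistook N2 for the nucleophilic end, which in an azide is the substituted nitrogen, here N6. It expected N2-C4 to be the shorter of the forming bonds and N6-C5 to be noticeably longer. By the same mistake it took N6 for the less nucleophilic end, and it expected C5 to be the site where negative charge builds.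

The forecaster reasoned that both forming bonds would still be short of their final lengths at the saddle point, so it judged the position of the transition state to be central.

Now we turn to the calculation. Along the path the bonds change in one stage. We look at the saddle point, which has a single imaginary frequency of 393i cm-1. Of the two contacts on the board, the one from the aryl-bearing nitrogen comes in with an N6-C5 distance of 2.14 Å at the transition state. The forecast of 2.30 Å for N6-C5 was 0.16 Å too long. Across the ring of reacting atoms we find an N2-C4 distance of 2.00 Å. The forecast of 2.10 Å for N2-C4 was 0.10 Å too long, which counts as a hit. For comparison, the closed ring has an N6-C5 distance of 1.42 Å at the product end of the path and an N2-C4 distance of 1.49 Å.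

Next we write the frontier orbitals beside each partner. Partner A has the HOMO of partner A at -7.0 eV at B3LYP-D3(BJ)/def2-SVP and the LUMO of partner A at -1.8 eV at B3LYP-D3(BJ)/def2-SVP. Partner B has the HOMO of partner B at -7.7 eV at B3LYP-D3(BJ)/def2-SVP and the LUMO of partner B at -2.3 eV at B3LYP-D3(BJ)/def2-SVP. The gap from the HOMO of partner B to the LUMO of partner A at B3LYP-D3(BJ)/def2-SVP, 6.0 eV, is larger than the gap from the HOMO of partner A to the LUMO of partner B at B3LYP-D3(BJ)/def2-SVP, 4.7 eV.

Then we come to the energies. What follows is electronic energy at ωB97M-V/def2-TZVP on geometries from B3LYP-D3(BJ)/def2-SVP in the gas phase, with each barrier counted from the complex of the two partners, wherever nothing else is named. Pulling each partner into its saddle-point shape has a price, and the electronic distortion energy of partner A at B3LYP-D3(BJ)/def2-SVP in the gas phase, 25.6 kcal/mol, is larger than that of partner B, 11.9 kcal/mol. Against that price stands an electronic interaction energy of -25.2 kcal/mol between the two distorted partners at the transition state at B3LYP-D3(BJ)/def2-SVP in the gas phase.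

How high is the climb itself? Keeping the structures of the saddle point and of the minima on both sides as B3LYP-D3(BJ)/def2-SVP gave them, the barrier in electronic energy above the complex of the two partners in the gas phase is 24.4 kcal/mol at B3LYP-D3(BJ)/def2-SVP, 23.0 kcal/mol at B3LYP/6-31G(d), 25.1 kcal/mol at M06-2X/6-31G(d), 23.0 kcal/mol at PBE0-D3(BJ)/def2-TZVP and 26.3 kcal/mol at ωB97M-V/def2-TZVP. The blind forecast of 19.0 kcal/mol for the barrier in electronic energy above the complex of the two partners at ωB97M-V/def2-TZVP//B3LYP-D3(BJ)/def2-SVP in the gas phase was 7.3 kcal/mol too low. At the end of the path the calculation has a -25.8 kcal/mol reaction energy at ωB97M-V/def2-TZVP//B3LYP-D3(BJ)/def2-SVP in the gas phase, in electronic energy, between the minima at the two ends of the path.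

One question remains on the board: where on the path does the saddle point stand? For that we need a convention: by bond order is meant the Wiberg bond order in the IAO basis, by charge the IAO charge, at B3LYP-D3(BJ)/def2-SVP. The forming bonds appear as N6-C5 with a bond order of 0.32 at the transition state and N2-C4 with a bond order of 0.44. The bonds within the partners appear as N6-N8 with a bond order of 1.35, C5-C4 with a bond order of 1.36 and N2-N8 with a bond order of 2.07. Measured against the two ends of the path, N6-C5 stands at 31% of its change in bond order, and N2-C4 stands at 46% of its change in bond order. The two forming bonds have made 39% of their change in bond order on average, with a synchronicity of 0.81 at the transition state. The blind forecast that the transition state would be central does not hold: this is an early transition state.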